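`O=[N+]([O-])c1cccc(-[c:1]2[n:4][n:5][cH:11][n:6][n:9]2)c1.C[C:10]#[CH:3]>>C[C:10]1=[CH:3][C@@H:11]2[N:5]=[N:4][C@@:1]1(c1cccc([N+](=O)[O-])c1)[N:9]=[N:6]2`

`Br[c:1]1[n:4][n:5][cH:11][n:6][n:9]1.C[C:10]#[CH:3]>>C[C:10]1=[CH:3][C@H:11]2[N:5]=[N:4][C@:1]1(Br)[N:9]=[N:6]2`

The pair shown is made of two reactions of a single class: each time, from left to right as drawn, a Diels-Alder reaction of an azine with an alkyne.

Both the 3-nitrophenyl member and the bromo member have propyne on the left-hand side, with C3 as its terminal carbon, which bears hydrogen, and C10 as the carbon that bears the methyl group. Its partner in each member is a six-membered ring with the atom sequence C1, N4, N5, C11, N6, N9, in which C11 carries hydrogen. The right-hand side of each member is one bicyclic molecule with C1 and C11 as bridgeheads, joined by three two-atom bridges: N4-N5, N9-N6 and C10-C3. Two bonds form, C1-C10 and C11-C3, and no link between two atoms is gone. C10-C3 drops from a triple to a double bond. C1-N4, C1-N9, N5-C11 and N6-C11 each drop to a single bond, and N4-N5 and N9-N6 each rise to a double bond. The one group that is changed sits on C1: a 3-nitrophenyl group in the 3-nitrophenyl member, a bromine atom in the bromo member. It stands directly on an atom whose bonds change, on both sides. On the left-hand side C1 is the ring atom between N4 and N9; on the right-hand side it is the bridgehead bonded to N4, N9 and C10. In the 3-nitrophenyl member one carbon of the phenyl ring makes the link to C1, and the nitro group stands further off, meta to that carbon.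

Either member's reaction energy is a difference between the separate, relaxed molecules of the two sides: right-hand side less left-hand side; lower means more negative or less positive, and a lower member is named only where the two differ by more than 1.0 kcal/mol; the four numbers rest on the structures optimised in the gas phase; neither the kind of energy nor the level changes: each number is an electronic reaction energy at B3LYP-D3(BJ)/def2-SVP.

In the gas phase the 3-nitrophenyl member shows a reaction energy of -36.2 kcal/mol, the bromo member one of -39.8 kcal/mol: the bromo member is lower in reaction energy by 3.6 kcal/mol.

Taken in a conductor-like polarizable continuum model of acetonitrile, the reaction energy is -33.3 kcal/mol in the 3-nitrophenyl member's case and -36.7 kcal/mol in the bromo member's: a difference of 3.4 kcal/mol, and the bromo member lies lower.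

Subtracting the 3-nitrophenyl member's reaction energy from the bromo member's gives the energy of a formal exchange: the bromo member's reaction forwards, the 3-nitrophenyl member's backwards.

Between the gas phase and the conductor-like model of acetonitrile the shifts in reaction energy are +2.9 kcal/mol for the 3-nitrophenyl member, +3.1 kcal/mol for the bromo member: the difference goes from -3.6 kcal/mol to -3.4 kcal/mol, a change of 0.2 kcal/mol.

For this class the count runs over 100 pairs, which draw on 84 reactions: 0.4 kcal/mol is the median size of a difference's change, 3.2 kcal/mol that of a reaction energy's shift; in eight pairs out of ten the change is 0.7 kcal/mol or less; for the 82 pairs that can be ranked in the gas phase, the ranking in the conductor-like model of acetonitrile is the same in 74, reversed in none and too close to call in 8; this pair was itself counted for the class.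

Given a further pair from this class, take the difference as it stands in the gas phase and use that value in the conductor-like model of acetonitrile: eight pairs out of ten stay within 0.7 kcal/mol; the lower member stays the lower in 74 of 82 pairs that can be ranked; one reaction energy alone shifts by 3.2 kcal/mol in the median, at least double the 0.4 kcal/mol of a difference; whether the continuum model is right in itself, these counts do not say.

This pair: a change of 0.2 kcal/mol in the difference, within the 0.7 kcal/mol that covers eight pairs in ten; and the bromo member keeps the lower reaction energy from the gas phase to the conductor-like model of acetonitrile.

How often such an estimate holds was counted on some computed cases of the class; for further cases it may hold less often.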